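Student: How does the formyl group in `N/C=C/CNC=O` get from nitrogen to carbon, and how high is the climb?

Look at what is drawn. In `N/[CH:9]=[CH:4]/C[NH:1][CH:7]=O` the nitrogen N1 carries a hydrogen, the formyl carbon C7 and a methylene group. That methylene group leads to C4, and C4 is joined by a double bond to C9, which bears a free amino group. In the product `N[CH:9]([CH:7]=O)[CH:4]1C[NH:1]1` the formyl group sits on C9, and N1, C4 and the methylene carbon make up a three-membered ring. The ledger of bonds is short. C7-C9 forms, N1-C4 forms, N1-C7 breaks, and C9-C4 drops to a single bond. At the transition state the reacting atoms N1, C7, C9 and C4 form a ring of four atoms.

A forecaster who saw only these structures tried to answer your question ahead of any calculation. The forecaster reasoned that the amino group would polarise the double bond against the required connectivity, so that neither new bond should be helped by matched polarity. It reasoned further that cleaving an amide bond unaided would be costly, and that closing a small ring and giving up the enamine conjugation should place the product above the reactant. From this the forecaster concluded that the barrier should be very high and that the transition state would be late. On the sequence, the forecaster pictured the lone pair of N1 swinging onto C4 as the opening move, and it thought that the formyl group would then be handed over to C9 with the amide bond giving way only as the carbon-carbon bond develops. The path was therefore expected to show two stages through one transition state.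

Now walk the computed path from the reactant end. Two conventions are needed for that: the level is B3LYP-D3(BJ)/def2-SVP in the gas phase and the energies are given in electronic energy, unless something else is named; a barrier is counted from the minimum at the reactant end of the path; and by bond order is meant the Wiberg bond order in the IAO basis, by charge the IAO charge.

Start with the distances across the four-atom ring and with the amide bond: at 24% of the stretch of the path in which the bonds change the electronic energy at B3LYP-D3(BJ)/def2-SVP in the gas phase is 33.1 kcal/mol above the minimum at the reactant end of the path, with C7-C9 at 2.51 Å (bond order 0.03), N1-C4 at 2.32 Å (0.02), N1-C7 at 1.44 Å (1.00).

Where does the top of the path stand? The calculation finds that the transition state lies at 63% of the stretch of the path in which the bonds change. On this matter of position, the blind forecast that the transition state would be late does not hold: judged by how far the bond changes have come, the transition state is central.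

Beyond the top, look again at the same three bonds, and in particular at what remains between N1 and C7: at 76% of the stretch of the path in which the bonds change the electronic energy at B3LYP-D3(BJ)/def2-SVP in the gas phase is 68.3 kcal/mol above the minimum at the reactant end of the path, with C7-C9 at 1.69 Å (bond order 0.80), N1-C4 at 1.61 Å (0.85), N1-C7 at 1.72 Å (0.53).

Do the bonds change one after the other? C7-C9 reaches half of its change at 59% of the stretch of the path in which the bonds change, and N1-C4 reaches half of its change at 62% of that stretch. For the amide bond, N1-C7 reaches half of its change at 70% of that stretch. At the top itself, at the transition state, C7-C9 is further along than N1-C7. Turning to the sequence of ring closure and cleavage: the blind forecast that N1-C4 would change before N1-C7 along the path has the numbers leaning in its favour: they put N1-C4 ahead, though not by enough on every measure for a firm call. The forecast that the path would run in two stages does not hold: the path has a single stage.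

That leaves your second question, the height. The path's own top corresponds to an 80.5 kcal/mol barrier in electronic energy above the minimum at the reactant end of the path at B3LYP-D3(BJ)/def2-SVP in the gas phase. Single-point energies on the same geometries give a 77.6 kcal/mol barrier in electronic energy above the minimum at the reactant end of the path at ωB97M-V/def2-TZVP//B3LYP-D3(BJ)/def2-SVP in the gas phase. As for the height, the blind forecast of 60.0 kcal/mol for the barrier in electronic energy above the minimum at the reactant end of the path at B3LYP-D3(BJ)/def2-SVP in the gas phase lies 20.5 kcal/mol under the calculated value.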